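`C[C:4](=[CH2:2])[C:7](Cl)=[CH2:1].[CH2:8]=[O:6]`

Two bonds have to be made: C2-C8 forms between a methylene end of the diene and the carbonyl carbon, and C1-O6 forms between the other methylene end and the oxygen. No bond is broken outright. In the diene `C[C:4](=[CH2:2])[C:7](Cl)=[CH2:1]`, C4 bears the methyl group and C7 the chlorine; C2-C4 drops to a single bond, C7-C1 drops to a single bond, and C4-C7 rises to a double bond. In formaldehyde, `[CH2:8]=[O:6]`, C8-O6 drops to a single bond. The product `C[C:4]1=[C:7](Cl)[CH2:1][O:6][CH2:8][CH2:2]1` is a six-membered ring with one oxygen, in which O6 is joined to C1, the methylene group next to the chlorine-bearing C7, and C8 is joined to C2, the methylene group next to the methyl-bearing C4.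

The saddle point of this step and the minima on both sides were optimised at B3LYP-D3(BJ)/def2-SVP in the gas phase; every other level enters as a single point on those structures. How high is the barrier at the geometry's own level, and what do the other levels make of the same step? On the convention, what follows is electronic energy at B3LYP-D3(BJ)/def2-SVP in the gas phase wherever nothing else is named, with each barrier counted from the separated molecules. At the geometry's own level the cycloaddition has a 16.7 kcal/mol barrier in electronic energy above the separated molecules at B3LYP-D3(BJ)/def2-SVP in the gas phase. The energy of the whole step is a reaction energy in electronic energy between the separate, relaxed molecules of the two sides at B3LYP-D3(BJ)/def2-SVP in the gas phase that comes to -34.6 kcal/mol.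

What is the share of the dispersion term in this barrier? With the basis set kept and the term left out, the calculation finds a 21.9 kcal/mol barrier in electronic energy above the separated molecules at B3LYP/def2-SVP//B3LYP-D3(BJ)/def2-SVP in the gas phase. For the product side, this level yields a reaction energy in electronic energy between the separate, relaxed molecules of the two sides at B3LYP/def2-SVP//B3LYP-D3(BJ)/def2-SVP in the gas phase that comes to -30.6 kcal/mol. As for the term itself, at B3LYP-D3(BJ)/def2-SVP, in electronic energy, the D3(BJ) dispersion term lowers the barrier, counted from the separated molecules, by 5.2 kcal/mol.

The remaining level has the other basis set, again with the dispersion term left out. Here the computed values are a 21.0 kcal/mol barrier in electronic energy above the separated molecules at B3LYP/6-31G(d)//B3LYP-D3(BJ)/def2-SVP in the gas phase and a reaction energy in electronic energy between the separate, relaxed molecules of the two sides at B3LYP/6-31G(d)//B3LYP-D3(BJ)/def2-SVP in the gas phase that comes to -30.9 kcal/mol. For the barrier, set against B3LYP-D3(BJ)/def2-SVP, B3LYP/6-31G(d)//B3LYP-D3(BJ)/def2-SVP raises the barrier, counted from the separated molecules, by 4.3 kcal/mol, both in electronic energy in the gas phase.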